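This case opens at the reactant end of the path, with every bond as drawn: `C/[C:3]([CH3:4])=[CH:9]/[CH:1]=[N:7]/c1ccc(F)cc1>>C[C:3](=[CH2:4])/[CH:9]=[CH:1]\[NH:7]c1ccc(F)cc1`. The left side is `CC(C)=C/C=N/c1ccc(F)cc1`. In it N7 bears a fluorinated aryl ring and a double bond to C1; C1 is joined to C9, C9 is double-bonded to C3, and C3 carries two methyl groups. One of those methyl groups is C4, and H4 is one of its three hydrogens. The right side is `[CH2:4]=[C:3](C)/[CH:9]=[CH:1]\[NH:7]c1ccc(F)cc1`. There the former H4 stands on N7, C4 is a methylene end on C3, and the other methyl group remains on C3. The aryl ring is drawn alike on both sides. The chain that links the two ends of the shift runs C4, C3, C9, C1, N7, five heavy atoms in all. As drawn, H4-C4 breaks and H4-N7 forms. C4-C3 and C9-C1 each rise to a double bond, while C3-C9 and C1-N7 each drop to a single bond. The left side has its double bonds at C1-N7 and C3-C9, the right side at C4-C3 and C9-C1.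

As drawn, from left to right, this step is a [1,5] sigmatropic shift of hydrogen from a methyl group, cis to the imine carbon and facing the lone pair of nitrogen, to the nitrogen of a 1-azadiene, giving a dienamine.

Here the level is B3LYP-D3(BJ)/def2-SVP in the gas phase, energies are told in electronic energy and a barrier is measured from the minimum at the reactant end of the path, save where something else is named. The bond orders are of Wiberg's kind, in the IAO basis.

Two bonds to one hydrogen are the ones to follow along the path. The atom to watch is H4, with its two partners C4 and N7. 26% into the stretch of the path in which the bonds change, the electronic energy at B3LYP-D3(BJ)/def2-SVP in the gas phase stands at 16.6 kcal/mol above the minimum at the reactant end of the path; H4-N7 is 1.63 Å long (bond order 0.15), H4-C4 is 1.14 Å long (0.77).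

Where does the transition state lie? 44% of the stretch of the path in which the bonds change lies before the transition state. How high does it stand? The calculation finds a barrier that comes to 25.6 kcal/mol above the minimum at the reactant end of the path, in electronic energy at B3LYP-D3(BJ)/def2-SVP in the gas phase. Beside it stands a barrier that comes to 29.3 kcal/mol above the minimum at the reactant end of the path, in electronic energy at ωB97M-V/def2-TZVP//B3LYP-D3(BJ)/def2-SVP in the gas phase.

How far have the two bonds to H4 changed at the transition state? At the transition state the two forming and breaking bonds stand, on average, at 52% of their change in bond order; under 40% counts as early and over 60% as late, so it is central; the per cent of the stretch measures something else, the place on the way. Along the path the bonds change in one stage.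

Beyond the saddle point the atom to follow is still H4, between C4 and N7. 53% into the stretch of the path in which the bonds change, the electronic energy at B3LYP-D3(BJ)/def2-SVP in the gas phase stands at 22.8 kcal/mol above the minimum at the reactant end of the path; H4-N7 is 1.17 Å long (bond order 0.61), H4-C4 is 1.54 Å long (0.27). The point at 53% of that stretch is not the path's end: its energy stands 20.4 kcal/mol above the minimum at the product end of the path. The calculation gives a reaction energy that comes to 2.4 kcal/mol between the minima at the two ends of the path, in electronic energy at B3LYP-D3(BJ)/def2-SVP in the gas phase.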